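The azomethine ylide `C/[N+:4]([CH2-:3])=[CH:9]/C#N` has three atoms in its reacting unit: C3, N4 and C9. C3 is a methylene end that bears the formal negative charge. N4 bears the formal positive charge and a methyl group, and C9 carries one hydrogen and the cyano group and is drawn with a double bond to N4. The second reactant, methyl vinyl ether `CO[CH:5]=[CH2:2]`, offers the double bond C5-C2: C5 carries the methoxy group and one hydrogen, and C2 is an unsubstituted methylene end. Each reactant thus has one substituted end and one bare methylene end. Written out with these labels, the reaction is `C/[N+:4]([CH2-:3])=[CH:9]/C#N.CO[CH:5]=[CH2:2]>>CO[C@H:5]1[C@H:9](C#N)[N:4](C)[CH2:3][CH2:2]1`.

The product `CO[C@@H:5]1[CH2:2][CH2:3][N:4](C)[C@H:9]1C#N` is a five-membered ring of one nitrogen and four carbons, with the ring sequence C5, C9, N4, C3, C2 and back to C5. Two bonds form: C9-C5 joins the cyano-bearing carbon to the methoxy-bearing carbon, and C3-C2 joins the two methylene ends. In the same step C5-C2 drops to a single bond. Each new bond links one end of the ylide to one end of the ether's double bond, so the three-atom unit and the two-atom unit close one ring. The two substituents therefore stand on neighbouring ring carbons, C9 and C5, each of which keeps one hydrogen and is a stereocentre as drawn. The methyl group stays on N4, which in the product has three single bonds and no formal charge. The cyano group and the methoxy group take no part in the bond changes as drawn: the carbon-nitrogen triple bond and both carbon-oxygen bonds of the ether appear unchanged in the product. The saddle point of this step has the endo shape. How high is the barrier to this step?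

Each number in a solvent rests on single points at the gas-phase geometries, in electronic energy at B3LYP-D3(BJ)/def2-SVP, and is set against the gas phase; the barrier is counted from the complex of the two partners; up to 0.5 kcal/mol counts as about the same. For this step the calculation finds a barrier of 6.5 kcal/mol in the gas phase. Acetonitrile raises the barrier by 1.0 kcal/mol in the conductor-like model and raises it by 1.1 kcal/mol in SMD. Toluene raises the barrier by 0.5 kcal/mol in the conductor-like model and raises it by 0.5 kcal/mol in SMD: both count as about the same as in the gas phase. Between the two solvents in the conductor-like model the barrier differs by 0.5 kcal/mol, which counts as about the same. By charge is meant the IAO charge. The labelled atoms are C2 and C5 of the ether's double bond, C3 and C9 at the ends of the ylide, and N4 between them; C9-C5 and C3-C2 form, and C5-C2 drops to a single bond. At the transition state the labelled atoms bear 0.19 e less charge, signs aside, than at the reactant end of the path. Take 100 steps computed alike whose labelled atoms bear over 0.10 e less charge, signs aside, at the transition state: acetonitrile in the conductor-like model lowers the barrier in 31 of them, leaves it about the same in 37 and raises it in 32; this step is among the 32 with the higher barrier; in SMD acetonitrile raises this step's barrier.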